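The groups at the reacting atoms can be read straight off the drawing: `CO[B:9](OC)[CH2:8]/[CH:7]=[CH:3]\C.C=C[CH:1]=[O:2]>>C=C[C@@H:1]([C@H:3](C)[CH:7]=[CH2:8])[O:2][B:9](OC)OC`. As drawn, from left to right, this step is an allylboration of an aldehyde. The boron partner is a dimethyl boronate: B9 carries two methoxy groups and the methylene carbon C8. C8 is bonded to C7, and C7 is double-bonded to C3, which bears one hydrogen and a methyl group; that methyl group and C8 are drawn cis across the double bond. The other partner is acrolein, in which the aldehyde carbon C1 carries one hydrogen, a vinyl group and the doubly bonded oxygen O2. On the right stands one molecule, a borate ester. The new bonds are C3-C1 and B9-O2, and C8-B9 is lost. C3-C7 drops to a single bond, O2-C1 drops to a single bond, and C7-C8 rises to a double bond. C8 is now the methylene end of a vinyl group on C3, and C3 also bears the methyl group, a hydrogen and C1. C1 bears a hydrogen, a vinyl group, O2 and C3. B9 is bonded to three oxygens: O2 and those of the two methoxy groups. C1 and C3 are stereocentres, each drawn with a defined configuration. Electronic energies in the gas phase are used throughout; one set of geometries, optimised at B3LYP-D3(BJ)/def2-SVP, serves both levels; reaction energies are differences between the separate, relaxed molecules of the two sides. This step's reaction energy is -40.8 kcal/mol at B3LYP-D3(BJ)/def2-SVP and -35.7 kcal/mol at B3LYP-D3(BJ)/def2-TZVP: a shift of +5.1 kcal/mol. Within the class, over 98 counted steps, shifts run from +5.1 kcal/mol to +6.9 kcal/mol in eight cases of ten, with a median of +6.1 kcal/mol; among those counted, this step lies at the lower end of that span. As to a further step of the class, the class's rule gives that step's reaction energy at B3LYP-D3(BJ)/def2-TZVP as the one at B3LYP-D3(BJ)/def2-SVP plus 6.1 kcal/mol; 1.0 kcal/mol is the margin (how far that span reaches from its median); what the margin covers is the shift's spread among the counted steps, not the error of either level. Worked on this step, -40.8 kcal/mol plus 6.1 kcal/mol makes -34.7 kcal/mol; the calculation at B3LYP-D3(BJ)/def2-TZVP has -35.7 kcal/mol, 1.0 kcal/mol away, inside the margin.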